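Look at the reaction as drawn: `O(CCOC(Oc1ccccc1)=O)Cn1c(nc(N(C[CH:6]=[CH2:2])C(C)=O)[c:8]c1)=O>>O(CCOCn1c(=O)nc2N(C[CH:6][CH2:2][c:8]2c1)C(C)=O)C(=O)Oc1ccccc1`. Which groups sit on or next to the reacting atoms? C8 is a ring carbon bearing the unpaired electron, and its neighbour in the ring carries the amide nitrogen. That nitrogen bears an acetyl group and an allyl group. C6 is the inner alkene carbon of the allyl group, and C2 is its terminal methylene. Between the two drawn sides, C2-C8 forms and C2-C6 becomes single, which puts the radical centre on C6. The drawing shows a six-membered ring closure by an aryl radical onto an allyl group.

What would you expect from the structures alone? The forecaster reasoned that this ring radical should be very reactive and poorly stabilised. It expected attack at the terminal carbon to be intrinsically easy. It also judged that the new carbon-carbon bond would make the step strongly exothermic. The transition state should therefore be early, with a long forming bond. The tether would add some cost, and the forecaster reasoned that freezing the rotations of the allyl arm would add a further free-energy charge.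

Now, how far apart are the two carbons at the transition state? The optimised structure shows a C2-C8 separation of 2.31 Å at the transition state, and the new bond shows a C2-C8 length of 1.50 Å at the path's end. The blind guess of 2.25 Å for C2-C8 at the saddle is 0.06 Å shorter than the calculated value. What about the alkene bond? Here you compare C2-C6 measuring 1.32 Å at the reactant end with a C2-C6 separation of 1.34 Å at the saddle point, and then with C2-C6 of length 1.48 Å at the product end.

How high is the climb? For the energies, barriers start from the path's first minimum, in gas-phase free energy (298 K, 1 atm, low modes after Grimme). The source of both energies and geometries is a neural network potential, OrbMol v2. The calculation yields a 6.4 kcal/mol barrier. On the height of the climb, the blind forecast of 8.0 kcal/mol for the barrier lies 1.6 kcal/mol over the calculated value. And the energy of the whole step? This closure comes with a -40.4 kcal/mol reaction energy, from start to end of the path. One starting conformer lies behind the barrier. The potential imitates ωB97M-V/def2-TZVPD.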